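`COC(=O)c1ccc([C:3]#[N+:7][CH-:2][C:6](C)=[CH2:8])cc1>>COC(=O)c1ccc([C:3]2=[N:7][CH:2]=[C:6](C)[CH2:8]2)cc1`

`C[C:6](=[CH2:8])[CH-:2][N+:7]#[C:3]c1c(F)c(F)c(F)c(F)c1F>>C[C:6]1=[CH:2][N:7]=[C:3](c2c(F)c(F)c(F)c(F)c2F)[CH2:8]1`

The two reactions shown share their class: either one, taken from left to right as drawn, is a 1,5-electrocyclisation of a C-vinyl nitrile ylide.

One group separates the 4-(methoxycarbonyl)phenyl member from the pentafluorophenyl member: the aryl group on C3. In the 4-(methoxycarbonyl)phenyl member that group is a benzene ring carrying a methyl ester opposite the ring carbon bonded to C3; in the pentafluorophenyl member it is a benzene ring with a fluorine atom on each of the five other ring carbons. On the left-hand side of each reaction stands an open chain of five atoms, C3, N7, C2, C6 and C8, with a formal positive charge on N7 and a formal negative charge on C2. C3 ends the chain at the aryl group, and C8 is the methylene end. The right-hand side of each reaction is a neutral five-membered ring with one nitrogen atom. The new bond on the right-hand side is C3-C8, which forms between the two ends of the chain. C6-C8 drops to a single bond, and C2-C6 rises to a double bond. C3-N7 is drawn triple on the left-hand side and double on the right-hand side. The aryl group sits directly on C3, an atom whose bonds change, on both sides. The ester group of the 4-(methoxycarbonyl)phenyl member and the fluorine atoms of the pentafluorophenyl member lie further off, on the aryl ring, beyond the ring carbon bonded to C3.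

What is compared throughout is the electronic reaction energy in the gas phase; a difference of 1.0 kcal/mol or less is too close to call; above that, the lower reaction energy is the more negative or less positive one; right-hand side less left-hand side, taken between the reactant and the product, each at its lowest located minimum: that is either member's reaction energy; the structures of reactants and products were optimised once, at B3LYP-D3(BJ)/def2-SVP, and both levels use them. At B3LYP-D3(BJ)/def2-SVP, -43.3 kcal/mol is computed as the reaction energy of the 4-(methoxycarbonyl)phenyl member, -40.4 kcal/mol as that of the pentafluorophenyl member; the 4-(methoxycarbonyl)phenyl member's reaction energy is the lower of the two, by 2.9 kcal/mol. At B3LYP-D3(BJ)/def2-TZVP the 4-(methoxycarbonyl)phenyl member shows a reaction energy of -41.4 kcal/mol, the pentafluorophenyl member one of -39.0 kcal/mol, so that the 4-(methoxycarbonyl)phenyl member lies 2.4 kcal/mol lower. Subtracting the 4-(methoxycarbonyl)phenyl member's reaction energy from the pentafluorophenyl member's gives the energy of a formal exchange: the pentafluorophenyl member's reaction forwards, the 4-(methoxycarbonyl)phenyl member's backwards. As the level changes, the 4-(methoxycarbonyl)phenyl member's reaction energy shifts by +1.9 kcal/mol, the pentafluorophenyl member's by +1.4 kcal/mol; that takes the difference from +2.9 kcal/mol to +2.4 kcal/mol: a change of 0.5 kcal/mol. Within the class (112 counted pairs from 98 reactions), the median sizes are 1.3 kcal/mol for the shift of a reaction energy and 0.3 kcal/mol for the change of a difference; in eight pairs out of ten the change stays at 0.6 kcal/mol or less; for the 81 pairs that can be ranked at B3LYP-D3(BJ)/def2-SVP, the ranking at B3LYP-D3(BJ)/def2-TZVP is the same in 79, reversed in none and too close to call in 2; that count includes this pair. On a further pair from this class, no correction is applied: the difference at B3LYP-D3(BJ)/def2-SVP is taken over at B3LYP-D3(BJ)/def2-TZVP, and eight times out of ten that misses by 0.6 kcal/mol or less; the ranking is kept in 79 of 81 ranked pairs; the 0.3 kcal/mol of a difference compares with 1.3 kcal/mol for a reaction energy on its own: at least double; the accuracy of either level is not what these counts test. This pair: a change of 0.5 kcal/mol in the difference, within the 0.6 kcal/mol that covers eight pairs in ten; and the 4-(methoxycarbonyl)phenyl member keeps the lower reaction energy from B3LYP-D3(BJ)/def2-SVP to B3LYP-D3(BJ)/def2-TZVP.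

How often such an estimate holds was counted on some computed cases of the class; for further cases it may hold less often.

With the geometries unchanged, a better level, ωB97M-V/def2-TZVP, gives reaction energies of -51.0 kcal/mol for the 4-(methoxycarbonyl)phenyl member and -48.2 kcal/mol for the pentafluorophenyl member.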